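What sits on the reacting atoms? I read the drawing: `F/[CH:8]=[CH:4]/[CH:9]=[CH2:7].C/[CH:6]=[CH:5]/C=O>>C[C@H:6]1[C@@H:8](F)[CH:4]=[CH:9][CH2:7][C@@H:5]1C=O`. Fluorine sits on C8, at one end of the diene. C7, at the other end, carries only hydrogens. On the second molecule, a methyl group sits on C6 and the formyl group on C5. So C7-C5 forms and C8-C6 forms, which closes a ring of six atoms. C5-C6 drops to a single bond, C4-C8 drops to a single bond, C7-C9 drops to a single bond, and C9-C4 rises to a double bond. As drawn, from left to right, this step is a Diels-Alder reaction. The transition state I want is exo, with the formyl group s-cis to the reacting double bond beside it.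

Before any number, I turn to what a forecaster expected from the structures. The forecaster reasoned that the fluorine would make the diene a weaker nucleophile. It reasoned that the methyl group on C6 would slow the step further. The forecaster argued that turning two pi bonds into two sigma bonds should release energy. It thought the fluorine would hardly alter that energy.

I fix my ground now. What follows is electronic energy at ωB97M-V/def2-TZVP on geometries from B3LYP-D3(BJ)/def2-SVP in the gas phase, with each barrier counted from the separated molecules, wherever nothing else is named.

The calculation finds a barrier that comes to 18.7 kcal/mol above the separated molecules, in electronic energy at ωB97M-V/def2-TZVP//B3LYP-D3(BJ)/def2-SVP in the gas phase. The blind forecast of 22.0 kcal/mol for the barrier in electronic energy above the separated molecules at ωB97M-V/def2-TZVP//B3LYP-D3(BJ)/def2-SVP in the gas phase turned out 3.3 kcal/mol too high.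

I take zero-point energy next, and the step shows a barrier that comes to 20.9 kcal/mol above the separated molecules, in electronic energy with zero-point energy at ωB97M-V/def2-TZVP//B3LYP-D3(BJ)/def2-SVP in the gas phase. I check that move on the geometry's own footing. Going from electronic energy to electronic energy with zero-point energy at B3LYP-D3(BJ)/def2-SVP in the gas phase raises the barrier, counted from the separated molecules, by 2.2 kcal/mol.

The enthalpy of activation is the heat content of the saddle point minus that of the separated molecules, with vibrational and thermal terms included. Enthalpy brings me to a barrier that comes to 19.8 kcal/mol above the separated molecules, in enthalpy at ωB97M-V/def2-TZVP//B3LYP-D3(BJ)/def2-SVP in the gas phase.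

Free energy is the big step in my list of kinds, and I write down a barrier that comes to 34.3 kcal/mol above the separated molecules, in free energy (harmonic, 1 atm) at ωB97M-V/def2-TZVP//B3LYP-D3(BJ)/def2-SVP in the gas phase. I want that move as a shift too. Going from electronic energy to free energy (harmonic, 1 atm) at B3LYP-D3(BJ)/def2-SVP in the gas phase raises the barrier, counted from the separated molecules, by 15.6 kcal/mol. With the low modes treated apart, the step has a barrier that comes to 34.6 kcal/mol above the separated molecules, in free energy (low modes after Grimme, 1 atm) at ωB97M-V/def2-TZVP//B3LYP-D3(BJ)/def2-SVP in the gas phase. Back with the harmonic treatment, a change of standard state brings a barrier that comes to 32.4 kcal/mol above the separated molecules, in free energy (harmonic, 1 M) at ωB97M-V/def2-TZVP//B3LYP-D3(BJ)/def2-SVP in the gas phase. The same change with the low modes treated apart brings a barrier that comes to 32.7 kcal/mol above the separated molecules, in free energy (low modes after Grimme, 1 M) at ωB97M-V/def2-TZVP//B3LYP-D3(BJ)/def2-SVP in the gas phase.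

Now I keep the geometries and vary the method. With the saddle point and the minima on both sides kept as optimised at B3LYP-D3(BJ)/def2-SVP, the barrier in electronic energy above the separated molecules in the gas phase comes to 11.8 kcal/mol at B3LYP-D3(BJ)/def2-SVP, 10.0 kcal/mol at PBE0-D3(BJ)/def2-SVP, 13.7 kcal/mol at PBE0-D3(BJ)/def2-TZVP and 18.7 kcal/mol at ωB97M-V/def2-TZVP. I set each against the geometry's own method. Set against B3LYP-D3(BJ)/def2-SVP, PBE0-D3(BJ)/def2-SVP//B3LYP-D3(BJ)/def2-SVP lowers the barrier, counted from the separated molecules, by 1.8 kcal/mol; both barriers are in electronic energy in the gas phase. Then, set against B3LYP-D3(BJ)/def2-SVP, PBE0-D3(BJ)/def2-TZVP//B3LYP-D3(BJ)/def2-SVP raises the barrier, counted from the separated molecules, by 1.9 kcal/mol; both barriers are in electronic energy in the gas phase.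

Solvent comes last, and I go through four settings. At B3LYP-D3(BJ)/def2-SVP, in electronic energy, a conductor-like polarizable continuum model of acetonitrile in place of the gas phase raises the barrier, counted from the separated molecules, by 1.9 kcal/mol. Next, at B3LYP-D3(BJ)/def2-SVP, in electronic energy, the SMD (solvation model based on density) continuum model of acetonitrile in place of the gas phase raises the barrier, counted from the separated molecules, by 1.6 kcal/mol. Then, at B3LYP-D3(BJ)/def2-SVP, in electronic energy, a conductor-like polarizable continuum model of toluene in place of the gas phase raises the barrier, counted from the separated molecules, by 1.1 kcal/mol. Finally, at B3LYP-D3(BJ)/def2-SVP, in electronic energy, the SMD (solvation model based on density) continuum model of toluene in place of the gas phase raises the barrier, counted from the separated molecules, by 1.1 kcal/mol.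

Where does the step lead? The path ends with a -38.4 kcal/mol reaction energy between the minima at the two ends of the path, in electronic energy at B3LYP-D3(BJ)/def2-SVP in the gas phase. It also shows a -42.9 kcal/mol reaction energy between the minima at the two ends of the path, in electronic energy at ωB97M-V/def2-TZVP//B3LYP-D3(BJ)/def2-SVP in the gas phase. The separated molecules give a -43.2 kcal/mol reaction energy between the separate, relaxed molecules of the two sides, in electronic energy at ωB97M-V/def2-TZVP//B3LYP-D3(BJ)/def2-SVP in the gas phase. The blind forecast of -40.0 kcal/mol for the reaction energy in electronic energy between the separate, relaxed molecules of the two sides at ωB97M-V/def2-TZVP//B3LYP-D3(BJ)/def2-SVP in the gas phase turned out 3.2 kcal/mol too high.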